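How does this pyrone take up the alkyne, and how high is the climb?

Start with the drawing: `O=c1o[cH:6][cH:1][cH:5][c:3]1C(F)(F)F.Br[C:2]#[CH:4]>>O=C1O[C@@H:6]2[CH:1]=[CH:5][C@@:3]1(C(F)(F)F)[C:2](Br)=[CH:4]2`. The pyrone is a six-membered ring. On that ring, C3 carries the trifluoromethyl group and is joined to the carbonyl carbon, while C6 carries a hydrogen and is joined to the ring oxygen. On the alkyne, C2 carries the bromine and C4 carries a hydrogen. As drawn, from left to right, this step is a Diels-Alder reaction of a 2-pyrone with an alkyne. Two bonds form, C3-C2 and C6-C4.

Let us first hear what one would expect from these structures. The forecaster reasoned that nothing would require an intermediate and that the path would run in one stage. The forecaster argued that C3-C2 would join two substituted carbons and that the trifluoromethyl group would pull electron density out of C3. The forecaster judged that C6 would accept electron density most readily and that C4 would be the better donor end of the alkyne. The forecaster concluded that C6-C4 would change before C3-C2. The forecaster thought that the pyrone would have to give up some ring stabilisation and that the alkyne would have to bend. The forecaster guessed a figure for the barrier from these costs. The forecaster expected the transition state to be central.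

Now to the calculation. For all that comes, note that what follows is electronic energy at B3LYP-D3(BJ)/def2-SVP in the gas phase wherever nothing else is named, with each barrier counted from the complex of the two partners. Likewise, the charges are IAO charges and the bond orders are of Wiberg's kind, in the IAO basis.

Look at C3-C2 and C6-C4 on the path. 1% into the stretch of the path in which the bonds change, the electronic energy at B3LYP-D3(BJ)/def2-SVP in the gas phase stands at 15.5 kcal/mol above the complex of the two partners; C3-C2 is 2.84 Å long (bond order 0.04), C6-C4 is 2.52 Å long (0.06).

Where does the transition state lie? The transition state lies at 34% of the stretch of the path in which the bonds change. The blind forecast that the transition state would be central does not hold: judged by how far the bond changes have come at the transition state, 32% on average (under 40% early, over 60% late), the transition state is early; the per cent of the stretch says where it lies on the way, which is another measure. On the shape of the path, the blind forecast that the path would run in one stage holds: the path has a single stage.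

What do the two new bonds look like at that saddle point? At the transition state, C3-C2 is less advanced than C6-C4. Concerning the sequence of these two bonds, the blind forecast that C6-C4 would change before C3-C2 along the path has the numbers leaning in its favour: they put C6-C4 ahead, though not by enough on every measure for a firm call.

How high is the barrier? The calculation finds a 30.8 kcal/mol barrier in electronic energy above the complex of the two partners at ωB97M-V/def2-TZVP//B3LYP-D3(BJ)/def2-SVP in the gas phase. On the path's own energies it comes to a 26.9 kcal/mol barrier in electronic energy above the complex of the two partners at B3LYP-D3(BJ)/def2-SVP in the gas phase. The blind forecast of 25.0 kcal/mol for the barrier in electronic energy above the complex of the two partners at B3LYP-D3(BJ)/def2-SVP in the gas phase was 1.9 kcal/mol too low, which counts as a hit.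

Then take C3-C2 and C6-C4 once more. 98% into the stretch of the path in which the bonds change, the electronic energy at B3LYP-D3(BJ)/def2-SVP in the gas phase stands at 21.2 kcal/mol below the complex of the two partners; C3-C2 is 1.73 Å long (bond order 0.87), C6-C4 is 1.54 Å long (0.97). At 98% of that stretch the path is not yet at its end: the energy there lies 12.3 kcal/mol above the minimum at the product end of the path. The step as a whole has a reaction energy of -33.5 kcal/mol in electronic energy between the minima at the two ends of the path at B3LYP-D3(BJ)/def2-SVP in the gas phase.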